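`C/[N:2]=[N+:9](\C)[N-:1]C(=O)C(F)(F)F.[CH:3]#[CH:5]>>C[N:2]1[N:9](C)[N:1](C(=O)C(F)(F)F)[CH:5]=[CH:3]1`

`C/[N:2]=[N+:9](\C)[N-:1]c1c(F)c(F)c(F)c(F)c1F.[CH:3]#[CH:5]>>C[N:2]1[N:9](C)[N:1](c2c(F)c(F)c(F)c(F)c2F)[CH:5]=[CH:3]1`

The two reactions shown share their class: either one, taken from left to right as drawn, is a 1,3-dipolar cycloaddition of an azimine to an alkyne.

Every reacting atom is common to the trifluoroacetyl member and the pentafluorophenyl member. Each left-hand side holds two molecules: the azimine, an open chain of three nitrogen atoms in the order N2, N9, N1, and the alkyne, with C3 triply bonded to C5 and one hydrogen on each carbon. N2 carries a methyl group and is double-bonded to N9, which carries another methyl group and a formal positive charge. N1 carries a formal negative charge and the varied group. Each right-hand side holds one neutral molecule, a five-membered ring of N2, N9, N1, C5 and C3. This ring has two bonds that the left-hand side lacks: N2-C3 forms and N1-C5 forms. N2-N9 drops to a single bond, C3-C5 drops to a double bond, and no drawn bond breaks. The one changed group sits directly on N1, an atom of a new bond, on both sides of each reaction. In the trifluoroacetyl member, N1 is bonded to a carbonyl carbon that also bears a trifluoromethyl group. In the pentafluorophenyl member, N1 is bonded to one carbon of a six-membered carbon ring whose other five carbons each bear a fluorine atom.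

The four numbers rest on the structures optimised in the gas phase; neither the kind of energy nor the level changes: each number is an electronic reaction energy at B3LYP-D3(BJ)/def2-SVP; one definition serves both members: right-hand side less left-hand side, taken between the separate, relaxed molecules of the two sides; lower means more negative or less positive, and a lower member is named only where the two differ by more than 1.0 kcal/mol. In the gas phase the reaction energy of the trifluoroacetyl member is -64.6 kcal/mol and that of the pentafluorophenyl member -54.6 kcal/mol: the trifluoroacetyl member is lower in reaction energy by 10.0 kcal/mol. The reaction energies in a conductor-like polarizable continuum model of acetonitrile are -56.0 kcal/mol (the trifluoroacetyl member) and -47.9 kcal/mol (the pentafluorophenyl member); the trifluoroacetyl member's reaction energy is the lower of the two, by 8.1 kcal/mol. On paper, the pentafluorophenyl member's reaction forwards and the trifluoroacetyl member's backwards add up to an exchange, whose energy is the pentafluorophenyl member's reaction energy less the trifluoroacetyl member's. The trifluoroacetyl member's reaction energy shifts by +8.6 kcal/mol between the gas phase and the conductor-like model of acetonitrile; the pentafluorophenyl member's shifts by +6.7 kcal/mol; with its sign, the difference is +10.0 kcal/mol before and +8.1 kcal/mol after the change, 1.9 kcal/mol apart. From 377 reactions of this class 570 pairs were formed and counted: 1.4 kcal/mol is the median size of a difference's change, 6.7 kcal/mol that of a reaction energy's shift; in eight pairs out of ten the change is 3.1 kcal/mol or less; a lower member is named in the gas phase in 447 pairs; in the conductor-like model of acetonitrile that member stays lower in 399, gives way in 4, and the call is too close in 44; this pair is part of that count. Looking ahead to the next pair of this class, take the difference in the conductor-like model of acetonitrile to be its value in the gas phase: within 3.1 kcal/mol of that value eight times out of ten; the ranking is kept in 399 of 447 ranked pairs; single reaction energies are shifted at least twice as much, 6.7 kcal/mol against 1.4 kcal/mol in the median; agreement between the two settings is counted; the accuracy of the continuum model is a separate matter. Carried over unchanged, this pair's difference would be off by 1.9 kcal/mol, within the 3.1 kcal/mol allowed; the ranking is the same both times: the trifluoroacetyl member lies lower in the gas phase and in the conductor-like model of acetonitrile.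

How often such an estimate holds was counted on some computed cases of the class; for further cases it may hold less often.

B3LYP-D3(BJ)/def2-SVP puts the gas-phase reaction energies too low: on the same geometries ωB97M-V/def2-TZVP gives -61.0 kcal/mol for the trifluoroacetyl member and -52.2 kcal/mol for the pentafluorophenyl member.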